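`CC[C:6]([CH2:2]C)([O-:7])[C:4](c1cccnc1)=[O:9]`

Trust the drawing and nothing else yet. C6 is a carbon with four neighbours: the oxygen O7, which carries the formal negative charge, two ethyl groups, and C4. One of those ethyl groups is joined to C6 through its methylene carbon C2, and that group is the one to watch. C4, next door, is a carbonyl carbon, double-bonded to O9, and its other substituent is a pyridine ring, attached through a ring carbon and not through the nitrogen.

The reaction as drawn is `CC[C:6]([CH2:2]C)([O-:7])[C:4](c1cccnc1)=[O:9]>>CC[C:6](=[O:7])[C@@:4](c1cccnc1)([CH2:2]C)[O-:9]`.

The step drawn here, read from left to right, is an alpha-ketol rearrangement of an alkoxide, a carbon group passing from the carbinol carbon to the carbonyl carbon.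

Compare the two sides atom by atom. C2-C4 forms and C6-C2 breaks, so the ethyl group on C2 changes its carbon partner and nothing inside that group changes. O7-C6 rises to a double bond, and C4-O9 drops to a single bond. The negative charge, drawn on O7 at the left, stands on O9 at the right. C4 now has four neighbours, namely O9, C2, C6 and the pyridine ring, and it is drawn as a stereocentre. C6 keeps its other ethyl group and becomes a carbonyl carbon. The pyridine ring is drawn alike on both sides. That much the structures give; they give no energy and no geometry along the way.

Before any figure, the footing: the setting, unless another is named: electronic energy, B3LYP-D3(BJ)/ma-def2-SVP (with p functions on hydrogen), a conductor-like polarizable continuum model of water, with a barrier measured from the minimum at the reactant end of the path; the geometries were optimised in that medium too. Likewise, by bond order is meant the Wiberg bond order in the IAO basis, by charge the IAO charge. The path runs in one stage.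

Where does the transition state lie? 45% of the stretch of the path in which the bonds change lies before the transition state.

And what do C2-C4 and C6-C2 look like at that place? 45% of the way along the stretch of the path in which the bonds change, the electronic energy at B3LYP-D3(BJ)/ma-def2-SVP (with p functions on hydrogen) in a conductor-like polarizable continuum model of water lies 19.2 kcal/mol above the minimum at the reactant end of the path; C2-C4 measures 2.23 Å (bond order 0.31), C6-C2 measures 2.17 Å (0.34).

How high is the climb? It comes out as a 19.2 kcal/mol barrier above the minimum at the reactant end of the path, in electronic energy at B3LYP-D3(BJ)/ma-def2-SVP (with p functions on hydrogen) in a conductor-like polarizable continuum model of water. Beside it stands a 22.8 kcal/mol barrier above the minimum at the reactant end of the path, in electronic energy at ωB97M-V/def2-TZVP//B3LYP-D3(BJ)/ma-def2-SVP (with p functions on hydrogen) in a conductor-like polarizable continuum model of water.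

How far have C2-C4 and C6-C2 moved in bond order at that saddle point? At the transition state the two forming and breaking bonds stand, on average, at 49% of their change in bond order; under 40% counts as early and over 60% as late, so it is central; the per cent of the stretch measures something else, the place on the way.

Past the transition state, what do C2-C4 and C6-C2 measure, and what is left of the bond order on each? 98% of the way along the stretch of the path in which the bonds change, the electronic energy at B3LYP-D3(BJ)/ma-def2-SVP (with p functions on hydrogen) in a conductor-like polarizable continuum model of water lies 5.6 kcal/mol above the minimum at the reactant end of the path; C2-C4 measures 1.63 Å (bond order 0.86), C6-C2 measures 2.41 Å (0.03). From the point at 98% of that stretch the energy has 7.8 kcal/mol yet to fall to the minimum at the product end of the path. The step has a -2.2 kcal/mol reaction energy between the minima at the two ends of the path, in electronic energy at B3LYP-D3(BJ)/ma-def2-SVP (with p functions on hydrogen) in a conductor-like polarizable continuum model of water.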